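Student: How close can somebody come to the saddle point of this acetyl shift with nothing in front of them but the drawing?

Tutor: Let us begin with what the forecaster had. It saw the reactant `C[C:6](=O)[C@H:1](O)/[CH:2]=[CH:3]\C` and the product `C[C:6](=O)[C@@H:3](C)/[CH:2]=[CH:1]\O`, it was told which bonds change, and it knew the method and the medium. It saw no length, no energy and no bond order from the calculation.

Read the drawing yourself. C6 is the carbonyl carbon of the acetyl group. In the reactant it is bonded to C1, the carbon that bears the hydroxyl group. C1 is joined to C2, and C2 is doubly bonded to C3, which carries a methyl group. In the product the acetyl group stands on C3. C1-C6 breaks and C6-C3 forms. C2-C3 drops to a single bond and C1-C2 rises to a double bond. The hydroxyl group then stands on a doubly bonded carbon. The reacting atoms C6, C1, C2 and C3 form a ring of four atoms at the transition state.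

Now the forecast. The forecaster reasoned that both bonds involve the same migrating carbon, so it expected a bridged arrangement with C6 partly bonded to both ends of the three-carbon unit. It thought that the two ends of the path should lie close in energy, so the transition state would be central. Both partial bonds were expected to be long, and the forming one was expected to be slightly the longer of the two. The forecaster argued that a neutral shift of this kind should be difficult, since the three-carbon fragment could reach the migrating carbon only in an awkward way. It thought the hydroxyl group on C1 and the carbonyl group on C6 would help somewhat, and it expected the methyl group on C3 to help hardly at all.

Then the calculation, starting with geometry. The optimised saddle point has C6-C3 measuring 2.12 Å at the transition state. For this forming bond, the forecast of 2.28 Å for C6-C3 came out 0.16 Å too long. The bond that is given up starts with C1-C6 measuring 1.54 Å at the reactant end of the path, and the saddle point shows C1-C6 measuring 2.07 Å at the transition state. The forecast of 2.20 Å for C1-C6 came out 0.13 Å too long, which counts as a hit.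

How far have the two bonds come at that point? A word on the measures: the charges are IAO charges and the bond orders are of Wiberg's kind, in the IAO basis, at B3LYP-D3(BJ)/def2-SVP. The computed structure shows a C6-C3 bond order of 0.38 at the transition state and a C1-C6 bond order of 0.38. Against the two ends of the path, C6-C3 has covered 39% of the way to its product bond order, while C1-C6 has covered 60% of the way to its product bond order. Averaged, the two forming and breaking bonds have made 49% of their change in bond order on average. As to where the saddle point lies along the path, the blind forecast that the transition state would be central holds: the saddle point is central.

What remains is the height. A convention comes before it: energies are given in electronic energy at ωB97M-V/def2-TZVP//B3LYP-D3(BJ)/def2-SVP in the gas phase, unless something else is named, and a barrier is counted from the minimum at the reactant end of the path. The calculation finds a barrier in electronic energy above the minimum at the reactant end of the path at ωB97M-V/def2-TZVP//B3LYP-D3(BJ)/def2-SVP in the gas phase that comes to 60.1 kcal/mol. On that height, the blind forecast of 40.0 kcal/mol for the barrier in electronic energy above the minimum at the reactant end of the path at ωB97M-V/def2-TZVP//B3LYP-D3(BJ)/def2-SVP in the gas phase came out 20.1 kcal/mol too low.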